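`C[C@@:1]1([CH:2]=O)[CH:3]=[CH:8][CH:7]=[C:9]1Cl>>C[C:1]1=[C:9](Cl)[CH:7]=[CH:8][C@H:3]1[CH:2]=O`

`C[C@:1]1([CH:2]=O)[CH:3]=[CH:8][CH:7]=[C:9]1c1cccnc1>>C[C:1]1=[C:9](c2cccnc2)[CH:7]=[CH:8][C@@H:3]1[CH:2]=O`

One class holds both reactions shown: taken from left to right as drawn, either one is a [1,5]-sigmatropic shift of an acyl group around a cyclopentadiene ring.

Both members are built on the same five-membered carbon ring. In the chloro member and the 3-pyridyl member alike, the left-hand side has a methyl group and a formyl group on the ring carbon C1, with C2 as the formyl carbon. The right-hand side of each is an isomer with the formyl group on C3, a ring carbon that bears a hydrogen. Between the two sides, C2-C3 forms and C2-C1 breaks. In the ring, C1-C9 rises to a double bond, C8-C7 rises to a double bond, C3-C8 drops to a single bond and C7-C9 drops to a single bond. The one group that differs is on C9: a chlorine atom in the chloro member, a 3-pyridyl group in the 3-pyridyl member, bonded through one of its ring carbons. On both sides the group is on C9, an atom whose bonds to C1 and C7 change. On the left-hand side C9 is the neighbour of C1, the carbon that bears C2. On the right-hand side C2 is on C3, and C1 stands between C3 and C9.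

What is compared throughout is the reaction energy at B3LYP-D3(BJ)/def2-SVP in the gas phase; either member's reaction energy is a difference between the reactant and the product, each at its lowest located minimum: right-hand side less left-hand side; the four numbers rest on the structures optimised at B3LYP-D3(BJ)/def2-SVP, on which the harmonic frequencies are computed at the same level; reaction energies are ranked with their signs, the more negative being the lower, and not ranked at 1.0 kcal/mol or less apart; in the zero-point-corrected energy each molecule's electronic energy is raised by the zero-point energy of its harmonic vibrations.

Taken in electronic energy, the reaction energy is -1.4 kcal/mol in the chloro member's case and 1.3 kcal/mol in the 3-pyridyl member's, so that the chloro member lies 2.7 kcal/mol lower.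

In the zero-point-corrected energy, -1.7 kcal/mol is computed as the reaction energy of the chloro member, 1.0 kcal/mol as that of the 3-pyridyl member; the two differ by 2.7 kcal/mol, with the chloro member the lower.

On paper, the 3-pyridyl member's reaction forwards and the chloro member's backwards add up to an exchange, whose energy is the 3-pyridyl member's reaction energy less the chloro member's.

As the kind of energy changes, the chloro member's reaction energy shifts by -0.3 kcal/mol, the 3-pyridyl member's by -0.3 kcal/mol: the difference stays at +2.7 kcal/mol, the same to the tenth.

In this class, where 126 pairs of 121 reactions are counted, the median shift of a reaction energy is 0.2 kcal/mol in size, the median change of a difference 0.1 kcal/mol; eight in ten differences change by 0.2 kcal/mol or less; ranking is possible in electronic energy for 60 pairs: in the zero-point-corrected energy the ranking comes out the same in 56, opposite in none, too close to call in 4; that count includes this pair.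

Looking ahead to the next pair of this class, take the difference in the zero-point-corrected energy to be its value in electronic energy: within 0.2 kcal/mol of that value eight times out of ten; in 56 of the 60 ranked pairs the lower member stays the same; single reaction energies are shifted at least twice as much, 0.2 kcal/mol against 0.1 kcal/mol in the median; agreement between the two settings is counted; the accuracy of the harmonic treatment is a separate matter.

In this pair the difference is the same to the tenth at both settings, within the rule's 0.2 kcal/mol; in electronic energy as in the zero-point-corrected energy, the lower reaction energy belongs to the chloro member.

How often such an estimate holds was counted on some computed cases of the class; for further cases it may hold less often.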